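`CC[c:8]1o[cH:1][cH:4][cH:5]1.CC(=O)/[CH:9]=[CH:2]/Cl`

What does the group on C8 of the furan do to the barrier when the furan adds to its chlorinated partner?

Good question, and we can begin with nothing but the drawings. Take the ethyl member, `CC[c:8]1o[cH:1][cH:4][cH:5]1.CC(=O)/[CH:9]=[CH:2]/Cl>>CC[C@:8]12O[C@H:1]([CH:4]=[CH:5]1)[C@H:2](Cl)[C@H:9]2C(C)=O`. The furan `CC[c:8]1[cH:5][cH:4][cH:1]o1` reacts through the two ring carbons beside its oxygen, C8 and C1. C8 carries the group that varies, and C1 carries a hydrogen. The partner, `CC(=O)/[CH:9]=[CH:2]/Cl`, is the same in all four members: its C9 bears the acetyl group and its C2 bears a chlorine. Two bonds form, C8-C9 and C1-C2, and the reacting atoms make a ring of six atoms at the transition state. C9-C2 drops to a single bond, C8-C5 and C4-C1 drop to single bonds, and C5-C4 rises to a double bond.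

Now look at what differs. The varied group stands directly on a reacting atom, at one end of the new bond C8-C9, and C9 carries the acetyl group at the other end. In the ethyl member, a carbon chain is attached at C8. In the chloro member, `Cl[c:8]1[cH:5][cH:4][cH:1]o1`, and the bromo member, `Br[c:8]1[cH:5][cH:4][cH:1]o1`, a halogen atom sits directly on C8. In the methoxy member, `CO[c:8]1[cH:5][cH:4][cH:1]o1`, an oxygen links C8 to a methyl group. That gives three kinds of attachment: through carbon, through a halogen and through oxygen.

What might you guess from these drawings alone? The forecaster reasoned that the partner was strongly electron-poor and that the barrier would depend on how electron-rich the furan was. The forecaster judged that the methoxy oxygen would be the strongest donor and would give the lowest barrier. The ethyl group should be a weak donor, and the forecaster expected that member to stand above methoxy and below both halogens. The forecaster thought that the halogens would withdraw electron density from the ring. The forecaster reasoned that bromine would withdraw less than chlorine, so chloro should have the highest barrier.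

Now to the calculation. What follows is electronic energy at ωB97M-V/def2-TZVP on geometries from B3LYP-D3(BJ)/def2-SVP in the gas phase wherever nothing else is named, with each barrier counted from the separated molecules. The members are compared by their exo transition states, and the endo ones are left out. On the four barriers, the blind forecast that the barriers would rise in the order the methoxy member, the ethyl member, the bromo member and the chloro member holds as far as the calculation tells them apart: in rising order of the barrier in electronic energy above the separated molecules at ωB97M-V/def2-TZVP//B3LYP-D3(BJ)/def2-SVP in the gas phase: the methoxy member, 13.8 kcal/mol; the ethyl member, 17.9 kcal/mol; the chloro member, 19.9 kcal/mol, and the bromo member, 20.2 kcal/mol, about the same. In the calculation, the spread is a range of 6.4 kcal/mol between the lowest and the highest value of the barrier in electronic energy above the separated molecules at ωB97M-V/def2-TZVP//B3LYP-D3(BJ)/def2-SVP in the gas phase in the series. A second figure from the calculation is a range of 8.1 kcal/mol between the lowest and the highest value of the barrier in electronic energy above the separated molecules at B3LYP-D3(BJ)/def2-SVP in the gas phase in the series.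

Now the reaction energies. In rising order of the reaction energy in electronic energy between the separate, relaxed molecules of the two sides at ωB97M-V/def2-TZVP//B3LYP-D3(BJ)/def2-SVP in the gas phase: the methoxy member, -18.3 kcal/mol; the chloro member, -16.0 kcal/mol, and the bromo member, -15.8 kcal/mol, about the same; the ethyl member, -13.8 kcal/mol. Does the reaction energy go along with the barrier here?

Among the four members, in three of the five pairs that differ in both, the lower barrier in electronic energy above the separated molecules at ωB97M-V/def2-TZVP//B3LYP-D3(BJ)/def2-SVP in the gas phase goes with the lower reaction energy between the separate, relaxed molecules of the two sides, in the other two with the higher: the two do not go one way together.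

Next, the length of C8-C9 at the transition state. In rising order of the length of C8-C9 at the transition state: the chloro member, 2.44 Å, and the bromo member, 2.46 Å, about the same; the ethyl member, 2.56 Å; the methoxy member, 2.77 Å. Does that distance go along with the barrier?

Among the four members, in every pair that differs in both, the lower barrier in electronic energy above the separated molecules at ωB97M-V/def2-TZVP//B3LYP-D3(BJ)/def2-SVP in the gas phase goes with the longer C8-C9 distance at the transition state.

Now the other new bond, C1-C2. The optimised structures show C1-C2 measuring 1.90 Å at the transition state of the methoxy member and C1-C2 measuring 1.88 Å at the transition state of the ethyl member. Then come C1-C2 measuring 1.93 Å at the transition state of the bromo member and C1-C2 measuring 1.94 Å at the transition state of the chloro member. Does the C1-C2 distance go along with the barrier?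

Among the four members, in every pair that differs in both, the lower barrier in electronic energy above the separated molecules at ωB97M-V/def2-TZVP//B3LYP-D3(BJ)/def2-SVP in the gas phase goes with the shorter C1-C2 distance at the transition state; in two further pairs the barrier differs though that distance does not.

Bond orders come next. By bond order is meant the Wiberg bond order in the IAO basis, at B3LYP-D3(BJ)/def2-SVP. Start with the methoxy member: on average the two forming bonds stand at 35% of their change in bond order at the transition state of the methoxy member, and the transition state of the methoxy member is early. For the other three, on average the two forming bonds stand at 42% of their change in bond order at the transition state of the ethyl member, on average the two forming bonds stand at 42% of their change in bond order at the transition state of the chloro member, and on average the two forming bonds stand at 42% of their change in bond order at the transition state of the bromo member. Their positions on the path are these: the transition state of the ethyl member is central, the transition state of the chloro member is central, and the transition state of the bromo member is central.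

Now compare the two new bonds within each member. At the transition state of the ethyl member, C1-C2 is further along than C8-C9, and at the transition state of the chloro member, C1-C2 is further along than C8-C9. Likewise, at the transition state of the bromo member, C1-C2 is further along than C8-C9, and C1-C2 is further along than C8-C9 at the transition state of the methoxy member. How evenly do the two bonds change? In rising order of the synchronicity at the transition state: the methoxy member, 0.36; the ethyl member, 0.58; the bromo member, 0.67, and the chloro member, 0.68, about the same.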